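`CC(C)(C)O[C:4]1=[CH:9][C@H:8](C)[O:3]1>>CC(C)(C)O[C:4](/[CH:9]=[CH:8]/C)=[O:3]`

`C[Si](C)(C)C[C:4]1=[CH:9][C@H:8](C)[O:3]1>>C[Si](C)(C)C[C:4](/[CH:9]=[CH:8]/C)=[O:3]`

Read from left to right, both reactions drawn here are of one class: each is a four-electron ring opening of a 2H-oxete.

The tert-butoxy member and the (trimethylsilyl)methyl member start from the same kind of ring: four-membered, with one oxygen and three carbons. Its atoms run O3, C4, C9, C8 and back to O3, with a double bond between C4 and C9. C8 is a stereocentre that carries a methyl group and a hydrogen, and C9 carries a hydrogen. In both reactions O3-C8 breaks and the ring opens to a chain; no bond forms between atoms that were unbonded. As drawn, C4-C9 drops to a single bond, O3-C4 rises to a double bond, and C9-C8 rises to a double bond. O3 ends as a carbonyl oxygen on C4, and the methyl group on C8 stands trans to C4 across the C9-C8 double bond. The one group that is changed sits on C4, an atom bonded to O3, which is one end of the bond that breaks. In the tert-butoxy member it is bound to C4 through its oxygen, and in the (trimethylsilyl)methyl member through its methylene carbon. The tert-butoxy member gives an unsaturated ester, the (trimethylsilyl)methyl member an unsaturated ketone.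

At 1.0 kcal/mol or less a gap counts as too close to call; no structure is optimised anew for the other kind of energy: geometries and harmonic frequencies are those of B3LYP-D3(BJ)/def2-SVP; the barriers are told at B3LYP-D3(BJ)/def2-SVP, in the gas phase, all of them; a barrier means, for both members, the height above the reactant at its lowest located minimum; for the free energies every molecule counts as an ideal gas at 1 atm and 298.15 K.

In electronic energy, the tert-butoxy member has a barrier of 17.7 kcal/mol and the (trimethylsilyl)methyl member one of 22.3 kcal/mol; between the two lies a gap of 4.6 kcal/mol, the tert-butoxy member being the lower.

In free energy one finds a barrier of 15.4 kcal/mol for the tert-butoxy member and of 20.1 kcal/mol for the (trimethylsilyl)methyl member: the two lie 4.7 kcal/mol apart, and the tert-butoxy member has the lower barrier.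

Between electronic energy and free energy the two barriers move by -2.3 kcal/mol (the tert-butoxy member) and -2.2 kcal/mol (the (trimethylsilyl)methyl member); with its sign, as the (trimethylsilyl)methyl member's barrier less the tert-butoxy member's, the gap reads +4.6 kcal/mol and then +4.7 kcal/mol: a move of 0.1 kcal/mol.

Among 368 counted pairs that 264 reactions of the class form, the median size of a barrier's move is 1.9 kcal/mol, that of a gap's move 0.4 kcal/mol; 1.0 kcal/mol or less holds for eight of ten gaps; 296 of the pairs have a gap that is called in electronic energy: in free energy the order is kept in 282 of these, turned round in none and too close to call in 14; this pair is among those counted.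

With a further pair of the class in view, what the gap is in electronic energy serves as the estimate in free energy, and 1.0 kcal/mol is what eight of ten keep within; against a gap's 0.4 kcal/mol, a barrier's own median move is 1.9 kcal/mol: twice as much or more; the 1.0 kcal/mol comes from the spread of the gaps' moves and holds nothing of the error of the harmonic treatment.

Worked on this pair: a move of 0.1 kcal/mol, within the 1.0 kcal/mol that eight of ten keep; and the order stands: the lower barrier is the tert-butoxy member's in electronic energy and in free energy.

How often such an estimate holds was counted on some computed cases of the class; for further cases it may hold less often.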